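`CC(C)(C)O[C:8]([CH2:3][O:4][CH:2]=[CH2:1])=[CH2:7]`

Six atoms make up the ring in which the bonds change: C1, C2, O4, C3, C8 and C7, in that order around. The starting material, `C=COCC(=C)OC(C)(C)C`, is an open chain as drawn, and the labelled form, `CC(C)(C)O[C:8]([CH2:3][O:4][CH:2]=[CH2:1])=[CH2:7]`, lets each of these atoms be followed. C1 is the terminal methylene of a vinyl group, and C2 is the vinyl carbon that carries O4. O4 links C2 to C3, a methylene carbon. C3 is attached to C8, and C8 carries another terminal methylene, C7, by a double bond. Read along the chain, that gives two carbon-carbon double bonds, C1-C2 and C8-C7, separated by O4 and C3.

The one substituent on these six atoms is a tert-butoxy group on C8. Its oxygen is bonded to C8 and stands outside the ring, as does the tert-butyl group on that oxygen. C1, C2, C3 and C7 carry hydrogens alone.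

In this step, C1-C7 forms and O4-C3 breaks. C2-O4 rises to a double bond, and C3-C8 rises to a double bond. C1-C2 drops to a single bond, and C8-C7 drops to a single bond.

The product, `C=C(CCC=O)OC(C)(C)C`, labelled `CC(C)(C)O[C:8](=[CH2:3])[CH2:7][CH2:1][CH:2]=[O:4]`, is again an open chain. O4 is now the carbonyl oxygen of an aldehyde at C2, and C2 remains bonded to C1. C1 and C7 are two neighbouring methylene groups, and they link the aldehyde carbon to C8. The tert-butoxy group stays on C8, which now carries C3 as its terminal methylene by a double bond. C3 has gone from a position inside the chain to the end of a double bond, and C7 has gone the other way.

This reaction's class has a card, which rests on 54 reactions of our own computing; each is, as drawn, a Claisen-type [3,3]-sigmatropic rearrangement of an allyl vinyl or allyl aryl ether, sulfide or amine, and has a path that joins its two ends; all of them are computed here along the path that passes through a boat-shaped saddle point, and start from a 5-substituted allyl vinyl ether. Energies are electronic energies at ωB97M-V/def2-TZVP//B3LYP-D3(BJ)/def2-SVP in the gas phase; a barrier counts from the minimum at the reactant end of the path. The card's barriers have a median of 35.9 kcal/mol; eight of ten lie between 33.5 kcal/mol and 37.6 kcal/mol. How far such an estimate carries, the members show: left out in turn and given the median of the others, they are missed by 1.3 kcal/mol on the mean; for 83% of them the estimate lies within two kcal/mol. For this reaction the estimate, the median of the other members, is 35.8 kcal/mol. Computed for this reaction itself, the barrier is 36.3 kcal/mol. That lies inside the span of the card's middle eight tenths. The estimate is 0.5 kcal/mol too low; this miss is smaller than the card's mean error, 1.3 kcal/mol. At the saddle point, C1-C7 measures 2.31 Å to 2.43 Å in eight of ten of the card's reactions, 2.38 Å by the card's estimate and 2.43 Å in the calculation; O4-C3 measures 1.87 Å to 1.97 Å in eight of ten of the card's reactions, 1.94 Å by the card's estimate and 1.94 Å in the calculation. Judged by how far the bond changes have come, the transition state is central.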